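Start with nothing but the drawing, and trust only what it shows: `c1ccc([N+:9](=[CH2:5])[O-:7])cc1.c1cc([C:1]#[CH:8])ccn1>>c1ccc([N:9]2[CH2:5][CH:8]=[C:1](c3ccncc3)[O:7]2)cc1`. In the left-hand molecule N9 carries three things: a phenyl ring, the oxygen O7, and the methylene end C5, joined to it by a double bond. N9 bears a formal plus charge and O7 a formal minus charge. In the right-hand molecule C1 and C8 are joined by a triple bond; C1 carries a pyridine ring, and C8 carries a hydrogen and nothing else. The product settles which atoms end up joined: C5-C8 is a new bond, O7-C1 is a new bond, and a ring of five atoms closes, made of N9, C5, C8, C1 and O7. C5-N9 drops to a single bond. C8-C1, drawn triple on the left, is drawn double on the right, with the pyridine ring still on C1 and O7 now bonded to it as well. The phenyl ring stays on N9, and the formal charges are gone.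

The step drawn here, read from left to right, is a 1,3-dipolar cycloaddition of a nitrone to an alkyne.

The drawing stops there: it names the bonds and says nothing on heights or timing. Two conventions come in before any number. Unless something else is named, an energy here is an electronic energy at B3LYP-D3(BJ)/def2-SVP in the gas phase and a barrier is counted from the complex of the two partners. By bond order is meant the Wiberg bond order in the IAO basis, by charge the IAO charge.

Where does the transition state lie? The transition state comes at 34% of the stretch of the path in which the bonds change. What do C5-C8 and O7-C1 measure at that point? The point at 34% of the stretch of the path in which the bonds change has an electronic energy at B3LYP-D3(BJ)/def2-SVP in the gas phase of 11.6 kcal/mol above the complex of the two partners, with 2.15 Å for C5-C8 (bond order 0.36), 2.34 Å for O7-C1 (0.20). The climb comes out as an 11.6 kcal/mol barrier at B3LYP-D3(BJ)/def2-SVP in the gas phase, in electronic energy, above the complex of the two partners. Beside it stands a 15.0 kcal/mol barrier at ωB97M-V/def2-TZVP//B3LYP-D3(BJ)/def2-SVP in the gas phase, in electronic energy, above the complex of the two partners.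

The drawing has a single arrow for C5-C8 and O7-C1, and a sceptic tests arrows: do the two change together, or one after the other? Along the path O7-C1 lags behind C5-C8. At which place on the stretch does each of them pass its midpoint? C5-C8 is half changed at 42% of the stretch of the path in which the bonds change, and O7-C1 is half changed at 66% of that stretch. Across the whole path, along the path the bonds change in one stage.

Past the transition state, what do C5-C8 and O7-C1 measure, and at what energy? The point at 96% of the stretch of the path in which the bonds change has an electronic energy at B3LYP-D3(BJ)/def2-SVP in the gas phase of 32.8 kcal/mol below the complex of the two partners, with 1.54 Å for C5-C8 (bond order 0.99), 1.50 Å for O7-C1 (0.92). At 96% of that stretch the path is not yet at its end: the energy there lies 14.1 kcal/mol above the minimum at the product end of the path. The step has a -46.9 kcal/mol reaction energy at B3LYP-D3(BJ)/def2-SVP in the gas phase, in electronic energy, between the minima at the two ends of the path.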